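Notes to self on one cycloaddition, starting from the drawings. The first partner is `FC(F)(F)[C:2]#[N+:9][O-:8]`: a linear chain of three atoms, C2, N9 and O8, with a formal plus on N9 and a formal minus on O8. C2 carries the trifluoromethyl group and nothing else. The other partner is `C[C:7]1=[CH:1]C1`, a three-membered ring with one double bond, C7-C1. C7 bears a methyl group, C1 bears a hydrogen, and both are tied to the same ring methylene.

The product is `C[C@:7]12C[C@H:1]1[O:8][N:9]=[C:2]2C(F)(F)F`. Reading the labels across, C2-C7 forms and O8-C1 forms. That puts the carbon with the trifluoromethyl group next to the carbon with the methyl group, and the oxygen on the carbon with the hydrogen. C2-N9 drops to a double bond as drawn, and C7-C1 drops to a single bond that now belongs to both rings of the product. At the saddle point the reacting atoms C2, N9, O8, C1 and C7 form a ring of five atoms.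

Bookkeeping before any energy: the level is B3LYP-D3(BJ)/def2-SVP in the gas phase and the energies are given in electronic energy, unless something else is named; a barrier is counted from the separated molecules. The saddle point and the minima on both sides were optimised at that level, and the two remaining levels are single points on those structures.

Questions for this page: how high is the barrier, and by how many units does the number differ when the level is changed? What does each change of level do?

Shifts come ahead of absolute values. For one change of level, set against B3LYP-D3(BJ)/def2-SVP, M06-2X/def2-TZVP//B3LYP-D3(BJ)/def2-SVP raises the barrier, counted from the separated molecules, by 6.7 kcal/mol, both in electronic energy in the gas phase. For the other, set against B3LYP-D3(BJ)/def2-SVP, ωB97M-V/def2-TZVP//B3LYP-D3(BJ)/def2-SVP raises the barrier, counted from the separated molecules, by 4.5 kcal/mol, both in electronic energy in the gas phase.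

Now the barriers themselves, in that order of levels: keeping the structures of the saddle point and of the minima on both sides as B3LYP-D3(BJ)/def2-SVP gave them, the barrier in electronic energy above the separated molecules in the gas phase is 5.6 kcal/mol at B3LYP-D3(BJ)/def2-SVP, 12.3 kcal/mol at M06-2X/def2-TZVP and 10.1 kcal/mol at ωB97M-V/def2-TZVP.

Reaction energies get their own paragraph, same order. The geometry's own level yields a -72.6 kcal/mol reaction energy in electronic energy between the separate, relaxed molecules of the two sides at B3LYP-D3(BJ)/def2-SVP in the gas phase. Next in line is a -76.0 kcal/mol reaction energy in electronic energy between the separate, relaxed molecules of the two sides at M06-2X/def2-TZVP//B3LYP-D3(BJ)/def2-SVP in the gas phase. The remaining entry is a -79.8 kcal/mol reaction energy in electronic energy between the separate, relaxed molecules of the two sides at ωB97M-V/def2-TZVP//B3LYP-D3(BJ)/def2-SVP in the gas phase.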